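Which groups sit on the reacting atoms in `C[C@:7]1(F)[CH:8]=[CH:2][CH2:1]1>>C/[C:7](F)=[CH:8]\[CH:2]=[CH2:1]`? C7 carries a methyl group and a fluorine atom, C8 and C2 carry one hydrogen each, and C1 carries two hydrogens. As drawn, from left to right, this step is an electrocyclic ring opening of a cyclobutene.

What is the starting molecule? In `C[C@:7]1(F)[CH:8]=[CH:2][CH2:1]1` four carbon atoms make up one ring. Its one double bond lies between C8 and C2. C7 and C1 are the two saturated ring atoms, and they are bonded to each other, while C8 is joined to C7 and C2 to C1. C7 has four different neighbours (the methyl group, the fluorine atom, C8 and C1), and the structure is drawn with one defined configuration at that centre.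

Which bonds change on the way to the product? C7-C1 breaks, and this opens the ring. It is the one bond lost, and no bond forms between atoms that were previously unbonded. C7-C8 rises to a double bond. C2-C1 rises to a double bond. C8-C2 drops to a single bond.

What is new in `[CH2:1]=[CH:2]/[CH:8]=[C:7](\C)F`? An open chain stands where the ring stood, and the molecule is a diene. C7 is now an alkene carbon that still bears its methyl group and its fluorine atom, and it is a stereocentre no longer. C1 is now a methylene end. As drawn, the methyl group stands on the same side of the C7-C8 double bond as C2, and the fluorine atom stands on the opposite side.

The geometries come from B3LYP-D3(BJ)/def2-SVP; the barriers, electronic energies in the gas phase, count from the reactant at its lowest located minimum. 31.7 kcal/mol at B3LYP-D3(BJ)/def2-SVP, 35.3 kcal/mol at ωB97M-V/def2-TZVP: this step's barrier moves by +3.6 kcal/mol between the two. Over 208 steps of the class, computed alike, that change has a median of +3.4 kcal/mol; its middle eight tenths run from +1.7 kcal/mol to +4.7 kcal/mol: this step lies inside that span. What to allow for on a next step of this class computed alike: 1.7 kcal/mol around the barrier at B3LYP-D3(BJ)/def2-SVP with the class's median added, as in eight of ten or more of these steps. On this step itself 31.7 kcal/mol with the median added gives 35.1 kcal/mol, 0.2 kcal/mol from the 35.3 kcal/mol at ωB97M-V/def2-TZVP: within that allowance.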